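`C[C:1]1(C)[N:8]=[N:4][C:2](C)(C)[S:5]1`

C1 and C2, the two ring carbons, each carry two methyl groups, and the nitrogens N8 and N4 sit next to them in the reaction as drawn: `C[C:1]1(C)[N:8]=[N:4][C:2](C)(C)[S:5]1>>C[C:1](C)=[S+:5][C-:2](C)C.[N:8]#[N:4]`. As drawn, from left to right, this step is a loss of dinitrogen from a 2,5-dihydro-1,3,4-thiadiazole to a reactive thiocarbonyl ylide, which goes on to a thiirane in the Barton-Kellogg olefination. On the left stands one molecule, `C[C:1]1(C)[N:8]=[N:4][C:2](C)(C)[S:5]1`: a five-membered ring of two carbons, two nitrogens and one sulfur, with a double bond between its nitrogens and no formal charge. On the right stand two molecules, dinitrogen, `[N:8]#[N:4]`, and the open-chain ylide `C[C:1](C)=[S+:5][C-:2](C)C`. Two bonds break, C1-N8 and N4-C2, both of them carbon-nitrogen single bonds of the ring. No bond joins two atoms that were unbonded in the reactant. N8-N4 rises to a triple bond in the departing dinitrogen. C1-S5 rises to a double bond, and S5 carries a formal positive charge. C2 carries a formal negative charge. The atoms C1, S5 and C2 make up a three-atom chain that bears the four methyl groups. Each reaction energy is the difference between the separate, relaxed molecules of the two sides: what the product side has, less what the reactant side has; throughout this class one molecule becomes two; a single level serves throughout, B3LYP-D3(BJ)/def2-SVP in the gas phase, for geometries and harmonic frequencies too; each species counts as an ideal gas at 1 atm, 298.15 K. In electronic energy the reaction energy is 19.5 kcal/mol, in free energy 3.2 kcal/mol: this step's correction comes to -16.3 kcal/mol. By itself the entropy term is -13.2 kcal/mol: each of the two products has translation and rotation of its own, where the one reactant had a single share; the rest of the correction, -3.1 kcal/mol, is zero-point energy and thermal enthalpy. Across all classes, over 8,144 computed steps in which one molecule becomes two (none larger than 24 non-hydrogen atoms), around a median of -15.1 kcal/mol, four in five of the corrections lie from -17.1 kcal/mol to -13.3 kcal/mol; without a class to go by, the estimate is the electronic reaction energy less 15.1 kcal/mol, give or take 2.0 kcal/mol. That margin comes from the steps counted, most of which lose a small molecule, and does not hold for every class: many steps that split a molecule take off about 18 kcal/mol. Within the class, over 31 counted steps, the correction has its median at -15.2 kcal/mol; -16.4 kcal/mol to -14.6 kcal/mol holds four of five; this step lies inside that range. For a further step of the class: take 15.2 kcal/mol off its electronic reaction energy to obtain the one in free energy; margin 1.2 kcal/mol, that range's farthest reach from its median; such a margin covers the correction alone and says nothing of how accurate either reaction energy is. The coarser rule, worked on this step, gives 4.4 kcal/mol where the calculation has 3.2 kcal/mol: 1.2 kcal/mol apart, inside the coarser rule's margin of 2.0 kcal/mol. By the class's median, 19.5 kcal/mol less 15.2 kcal/mol, the estimate for this step is 4.3 kcal/mol: a gap of 1.1 kcal/mol to the computed 3.2 kcal/mol, inside the class's margin of 1.2 kcal/mol; the nearer estimate is the class's. For steps of this kind the more reliable ωB97M-V/def2-TZVP puts the electronic reaction energy about 4 kcal/mol lower than B3LYP-D3(BJ)/def2-SVP does, which would make it about +16 kcal/mol for this step. In free energy that makes about -1 kcal/mol, too near zero to call uphill or downhill.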